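Start with the reactant as drawn, `CC(=O)[C@@H:7]([C:8](C)=[O:2])[SiH3:9]`. C7 carries a silyl group, an acetyl group and one hydrogen. Its neighbour C8 is the carbonyl carbon of a second acetyl group, with O2 as the carbonyl oxygen and a methyl group as its other substituent. So the silyl group sits on the carbon between two carbonyl groups, and O2 is three atoms along the chain from silicon, counting silicon itself as the start.

The product is `CC(=O)/[CH:7]=[C:8](\C)[O:2][SiH3:9]`. C7 keeps its hydrogen and its acetyl group, and the silyl group now stands on O2. As drawn, from left to right, this step is a 1,3-shift of a silyl group from carbon to oxygen.

Reading the two drawings against each other, Si9-O2 forms and Si9-C7 breaks. C7-C8 rises to a double bond, and C8-O2 drops to a single bond. The calculation has the transition state s-cis: the non-reacting carbonyl group on C7 has its oxygen on the same side of its bond to C7 as the forming double bond C7-C8.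

A chemist looking at this wants a few plain things. How high is the climb to the saddle point? From which starting point is that climb counted? What happens to the figure when the energy method changes? And where does the step end up?

For the figures that come next, energies are given in electronic energy at ωB97M-V/def2-TZVP//B3LYP-D3(BJ)/def2-SVP in the gas phase, unless something else is named, and a barrier is counted from the reactant at its lowest located minimum. The calculation gives this silyl shift a barrier of 20.5 kcal/mol in electronic energy above the reactant at its lowest located minimum at ωB97M-V/def2-TZVP//B3LYP-D3(BJ)/def2-SVP in the gas phase.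

The same saddle point carries a second figure. The step also has a barrier of 20.9 kcal/mol in electronic energy above the minimum at the reactant end of the path at ωB97M-V/def2-TZVP//B3LYP-D3(BJ)/def2-SVP in the gas phase.

Now keep the structures and swap the method used for the energy. On the geometries optimised at B3LYP-D3(BJ)/def2-SVP, the saddle point's and those of the minima on both sides, the barrier in electronic energy above the reactant at its lowest located minimum in the gas phase comes to 23.0 kcal/mol at B3LYP-D3(BJ)/def2-SVP, 21.9 kcal/mol at B3LYP-D3(BJ)/def2-TZVP, 22.8 kcal/mol at M06-2X/6-31G(d), 21.7 kcal/mol at PBE0-D3(BJ)/def2-SVP and 20.5 kcal/mol at ωB97M-V/def2-TZVP.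

Each shift can also be read on its own. Set against B3LYP-D3(BJ)/def2-SVP, B3LYP-D3(BJ)/def2-TZVP//B3LYP-D3(BJ)/def2-SVP lowers the barrier, counted from the reactant at its lowest located minimum, by 1.1 kcal/mol, both in electronic energy in the gas phase. Next, set against B3LYP-D3(BJ)/def2-SVP, PBE0-D3(BJ)/def2-SVP//B3LYP-D3(BJ)/def2-SVP lowers the barrier, counted from the reactant at its lowest located minimum, by 1.3 kcal/mol, both in electronic energy in the gas phase. Finally, set against B3LYP-D3(BJ)/def2-SVP, M06-2X/6-31G(d)//B3LYP-D3(BJ)/def2-SVP moves the barrier, counted from the reactant at its lowest located minimum, by 0.2 kcal/mol, which counts as about the same, both in electronic energy in the gas phase.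

That leaves the question of where the step leads. The step shows a reaction energy of -12.1 kcal/mol in electronic energy between the minima at the two ends of the path at B3LYP-D3(BJ)/def2-SVP in the gas phase. The reaction has a reaction energy of -12.2 kcal/mol in electronic energy between the minima at the two ends of the path at ωB97M-V/def2-TZVP//B3LYP-D3(BJ)/def2-SVP in the gas phase.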